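How far does the barrier of this step depend on the level of theory?

Take the ring of atoms in which the bonds change, and read it off the reaction as drawn: `C/[CH:6]=[CH:9]/[CH2:4][CH2:1]/[CH:5]=[CH:7]/c1ccccc1Cl>>C[C@H:6]([CH:9]=[CH2:4])[C@H:7](c1ccccc1Cl)[CH:5]=[CH2:1]`. In the reactant the chain runs C6, C9, C4, C1, C5, C7, with a double bond at each of its two ends. C6 carries the methyl group and C7 carries the chlorinated benzene ring. C6-C7 forms and C4-C1 breaks. C6-C9 and C5-C7 each drop to a single bond, while C9-C4 and C1-C5 each rise to a double bond. At the saddle point these reacting atoms form a ring of six atoms, a chair. The step drawn here, read from left to right, is a Cope rearrangement.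

The saddle point and the minima on both sides were optimised at B3LYP-D3(BJ)/def2-SVP, and each other level here is a single point on those structures. How high is the barrier at the geometry's own level, and what does each other level give? What follows is electronic energy at B3LYP-D3(BJ)/def2-SVP in the gas phase, with each barrier counted from the reactant at its lowest located minimum, wherever nothing else is named. The step has a barrier that comes to 33.8 kcal/mol in electronic energy above the reactant at its lowest located minimum at B3LYP-D3(BJ)/def2-SVP in the gas phase. Beside it stands a reaction energy that comes to 7.8 kcal/mol in electronic energy between the reactant and the product, each at its lowest located minimum at B3LYP-D3(BJ)/def2-SVP in the gas phase.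

Begin with the basis set of the geometry's own level, and leave off the dispersion term. That level gives a barrier that comes to 39.1 kcal/mol in electronic energy above the reactant at its lowest located minimum at B3LYP/def2-SVP//B3LYP-D3(BJ)/def2-SVP in the gas phase, with a reaction energy that comes to 11.3 kcal/mol in electronic energy between the reactant and the product, each at its lowest located minimum at B3LYP/def2-SVP//B3LYP-D3(BJ)/def2-SVP in the gas phase. Set against the starting level, going from B3LYP-D3(BJ)/def2-SVP to B3LYP/def2-SVP//B3LYP-D3(BJ)/def2-SVP, in electronic energy in the gas phase, raises the barrier, counted from the reactant at its lowest located minimum, by 5.3 kcal/mol.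

Now keep the functional with its dispersion term and change the basis set. What comes out? The step has a barrier that comes to 33.3 kcal/mol in electronic energy above the reactant at its lowest located minimum at B3LYP-D3(BJ)/6-31G(d)//B3LYP-D3(BJ)/def2-SVP in the gas phase, along with a reaction energy that comes to 8.0 kcal/mol in electronic energy between the reactant and the product, each at its lowest located minimum at B3LYP-D3(BJ)/6-31G(d)//B3LYP-D3(BJ)/def2-SVP in the gas phase. As for the shift, going from B3LYP-D3(BJ)/def2-SVP to B3LYP-D3(BJ)/6-31G(d)//B3LYP-D3(BJ)/def2-SVP, in electronic energy in the gas phase, moves the barrier, counted from the reactant at its lowest located minimum, by 0.5 kcal/mol: the two values count as about the same.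

Next, let functional and basis set both change. One such level yields a barrier that comes to 36.3 kcal/mol in electronic energy above the reactant at its lowest located minimum at M06-2X/6-311+G(d,p)//B3LYP-D3(BJ)/def2-SVP in the gas phase. For the two minima it yields a reaction energy that comes to 4.7 kcal/mol in electronic energy between the reactant and the product, each at its lowest located minimum at M06-2X/6-311+G(d,p)//B3LYP-D3(BJ)/def2-SVP in the gas phase. Measured from the starting level, going from B3LYP-D3(BJ)/def2-SVP to M06-2X/6-311+G(d,p)//B3LYP-D3(BJ)/def2-SVP, in electronic energy in the gas phase, raises the barrier, counted from the reactant at its lowest located minimum, by 2.5 kcal/mol.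

One level remains, again with a new functional and a new basis set. Here the step has a barrier that comes to 35.3 kcal/mol in electronic energy above the reactant at its lowest located minimum at PBE0-D3(BJ)/def2-TZVP//B3LYP-D3(BJ)/def2-SVP in the gas phase. Its companion is a reaction energy that comes to 7.5 kcal/mol in electronic energy between the reactant and the product, each at its lowest located minimum at PBE0-D3(BJ)/def2-TZVP//B3LYP-D3(BJ)/def2-SVP in the gas phase. For this last single point, going from B3LYP-D3(BJ)/def2-SVP to PBE0-D3(BJ)/def2-TZVP//B3LYP-D3(BJ)/def2-SVP, in electronic energy in the gas phase, raises the barrier, counted from the reactant at its lowest located minimum, by 1.5 kcal/mol.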